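`NC(=O)[CH2:1][NH+:4]=[CH-:3]`

Three atoms make up the ring in which the bonds change: C1, C3 and H1. In the reactant `NC(=O)[CH2:1][NH+:4]=[CH-:3]` C1 is a methylene carbon that bears H1, an amide group and N4. N4 carries the formal positive charge and is drawn with a double bond to C3, the terminal carbon with the formal negative charge. C1 and C3 are both attached to N4 and have no bond to each other.

What has to happen to reach `NC(=O)[C@@H:1]1[NH:4][CH2:3]1`? C1-H1 breaks, C3-H1 forms, and C1-C3 forms. The new carbon-carbon bond closes a second ring of three atoms, C1, C3 and N4, so the product is a saturated three-membered ring with the amide group on C1. The hydrogen goes from one carbon to its new neighbour, and the formal charges of the reactant are gone in the product.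

How do the three distances look at the saddle point? The calculation gives lengths of 1.19 Å for C1-H1 and 1.57 Å for C3-H1 and 1.88 Å for C1-C3 at the transition state. For scale, the old bond to hydrogen is C1-H1 at 1.10 Å in the reactant as the data set optimised it. The two new bonds are C3-H1 at 1.09 Å in the product as the data set optimised it and C1-C3 at 1.50 Å.

To which carbon does H1 belong at the saddle point? A word on the measure is needed here: the bond orders are of Wiberg's kind, in the IAO basis and the charges are IAO charges, at B3LYP-D3(BJ)/def2-SVP on the data set's geometries. With that measure the calculation finds a bond order of 0.65 for C1-H1 at the transition state and a bond order of 0.23 for C3-H1.

How far has each of the three bonds come? In shares of the whole change, C1-H1 has made 30% of its change in bond order, C3-H1 has made 24% of its change in bond order, and C1-C3 has made 36% of its change in bond order.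

What becomes of the bond drawn double between C3 and N4? The calculation gives a bond order of 1.10 for C3-N4.

Does the carbon drawn as an anion keep its charge? The calculation puts C3 with a charge of -0.31 e in the reactant as the data set optimised it and, at the saddle point, C3 with a charge of -0.23 e at the transition state.

Which side does the saddle point look like? On the average of the bonds, the three forming and breaking bonds have made 30% of their change in bond order on average, and the transition state is early.

How high is the climb? The convention comes before the energies: what follows is enthalpy at B97-D3/def2-mSVP in the gas phase wherever nothing else is named, with each barrier counted from the reactant as the data set optimised it. Bond orders, charges and any energy named at B3LYP-D3(BJ)/def2-SVP are ours, on the geometries of the data set of Grambow, Pattanaik and Green; the energies at B97-D3/def2-mSVP are that set's own; it checked that the motion of the imaginary mode fits the bonds that change, and it reports no path followed down from the saddle point. The data set lists this step in the opposite direction: the side told here as the reactant is the one that it lists as the product, and the barrier told here is counted from the data set's own energies of the saddle point and of that side. For the shift of H1 with ring closure the calculation gives a barrier in enthalpy at B97-D3/def2-mSVP in the gas phase (above the reactant as the data set optimised it) that comes to 40.5 kcal/mol.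

How do the open reactant and the ring compare? The calculation gives a reaction energy of -29.2 kcal/mol in enthalpy at B97-D3/def2-mSVP in the gas phase (between the two sides as the data set optimised them).

And what does the way back cost, the opening of the ring with return of H1 to C1? The calculation gives a reverse barrier in enthalpy at B97-D3/def2-mSVP in the gas phase (above the product as the data set optimised it) that comes to 69.8 kcal/mol.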